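Looking at `N(C(=O)c1c(OC)c(OC)ccc1)C[C@H]1CCC[N:3]1Cc1ccccc1.[CH3:2][Br:4]>>COc1cccc(C(=O)NC[C@H]2CCC[N@+:3]2(Cc2ccccc2)[CH3:2])c1OC.[Br-:4]`, how large is the barrier, and how long are the two changing bonds at the saddle point?

The forecaster pictured N3 attacking the methyl carbon C2 from the back while bromide left. That picture comes from the structures alone, and you can reach it with me. What happens here is a halide displacement at carbon by a tertiary amine.

Let us read the drawing together. In the substrate, N3 bears the benzyl group and belongs to the ring, and its neighbouring ring carbon carries the side arm with the amide. In the bromomethane, C2 is bound to Br4. In the product, N3 carries a positive charge and is bound to C2, while Br4 stands alone as bromide. So N3-C2 forms and C2-Br4 breaks.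

Now for the forecaster's reasoning, one thought at a time. The forecaster judged N3 a good nucleophile because its three alkyl-type substituents would stabilise the developing positive charge. It reasoned that the amide hydrogen on the side arm could reach around to the departing bromine. The forecaster expected this contact to bring the barrier below that of a simple amine with bromomethane. It thought that the two partners might hold such a contact before reaction, and that this would take back part of the gain. At the saddle point, C2-Br4 should be stretched well beyond its normal value. N3-C2 should stay clearly longer than its final value.

With those thoughts in hand, let us turn to the calculation. A neural network potential named OrbMol v2 supplied the energies and structures. Throughout, gas-phase free energy (low modes after Grimme, 1 atm and 298 K) is meant, measured from the complex of the two partners, unless noted.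

Your first question was the height, and for this step the calculation arrives at a barrier of 23.4 kcal/mol. The blind forecast of 17.0 kcal/mol for the barrier turned out 6.4 kcal/mol too low. The path was traced from a single initial conformer.

Your second question concerned the two bonds, so let us look at the transition state with care. For what comes next, GFN2-xTB supplied both the charges and the Wiberg bond orders. The two changing bonds there carry an N3-C2 bond order of 0.33 at the saddle and a C2-Br4 bond order of 0.61.

Now the lengths, one bond at a time. The reactants have a C2-Br4 length of 1.95 Å in the path's first minimum. The optimised saddle point shows C2-Br4 of length 2.42 Å at the saddle point. The guess of 2.47 Å for C2-Br4 came out 0.05 Å too long.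

On the forming side, the product has N3-C2 at 1.50 Å in the path's last minimum. The saddle point shows N3-C2 of length 2.04 Å in the transition structure. The forecast of 2.08 Å for N3-C2 was 0.04 Å too long. The potential imitates ωB97M-V with def2-TZVPD.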